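Let us draw both reactions on the board and read them as they stand. The first is `C1C[N+:1]([O-:5])=[CH:7]C1.C[C:3](C(F)(F)F)=[CH2:2]>>C[C@:3]1(C(F)(F)F)[C@H:7]2CCC[N:1]2[O:5][CH2:2]1`, and the second is `C1C[N+:1]([O-:5])=[CH:7]C1.C[C:3](CO)=[CH2:2]>>C[C@@:3]1(CO)[C@@H:7]2CCC[N:1]2[O:5][CH2:2]1`. The ring partner in both is the same nitrone, `[O-:5][N+:1]1=[CH:7]CCC1`, with its oxygen O5 on N1 and its ring carbon C7 double-bonded to N1. The alkene ends in a bare methylene, C2, and its other carbon, C3, carries a methyl group and one further group. That further group is what we change: trifluoromethyl in `[CH2:2]=[C:3](C)C(F)(F)F`, hydroxymethyl in `[CH2:2]=[C:3](C)CO`. Two bonds form, C7-C3 and O5-C2. The varied group stands directly on C3, an atom that takes on a new bond, and one atom away from C2.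

Here is what one would expect from the structures alone, in the words of a forecaster who saw no numbers. The forecaster reasoned that the trifluoromethyl group would pull the alkene orbitals down and strengthen the interaction with the nitrone. It argued that this alone should lower the barrier. The forecaster also thought that the same pull would deplete C2 of electron density, and mistakenly held that this would not suit the approach of O5, which is in fact the nitrone's nucleophilic end and prefers an electron-poor carbon. The forecaster pictured the hydroxyl of the hydroxymethyl group reaching toward O5 on its way to C2. It concluded that this attraction would outweigh the orbital advantage, and that the hydroxymethyl member should have the lower barrier by a definite gap.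

The setting, unless another is named: electronic energy, ωB97M-V/def2-TZVP//B3LYP-D3(BJ)/def2-SVP, the gas phase, with a barrier measured from the separated molecules. The blind forecast that the hydroxymethyl member would have the lower barrier does not hold: the barrier in electronic energy above the separated molecules at ωB97M-V/def2-TZVP//B3LYP-D3(BJ)/def2-SVP in the gas phase for the trifluoromethyl member, 10.9 kcal/mol, is lower than that for the hydroxymethyl member, 16.0 kcal/mol. On the size of the gap, the blind forecast of 3.0 kcal/mol for the gap by which the hydroxymethyl member would lie below the other, both barriers taken in electronic energy above the separated molecules at ωB97M-V/def2-TZVP//B3LYP-D3(BJ)/def2-SVP in the gas phase, came out 8.1 kcal/mol too large. Read from the trifluoromethyl member, the barrier in electronic energy above the separated molecules at ωB97M-V/def2-TZVP//B3LYP-D3(BJ)/def2-SVP in the gas phase of the hydroxymethyl member lies 5.1 kcal/mol above that of the trifluoromethyl member.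

Now each transition state, bond by bond. The varied group stands on C3. The bond to ask about next is C7-C3. Here C7-C3 at the transition state of the hydroxymethyl member, 2.16 Å, is shorter than that bond at the transition state of the trifluoromethyl member, 2.23 Å. We turn to the other new bond, at the methylene end. O5-C2 at the transition state of the hydroxymethyl member, 2.00 Å, is longer than that bond at the transition state of the trifluoromethyl member, 1.93 Å. For the progress of these two bonds, by bond order is meant the Wiberg bond order in the IAO basis, at B3LYP-D3(BJ)/def2-SVP. On that measure, the mean share of their change in bond order that the two forming bonds have made at the transition state of the trifluoromethyl member, 43%, and that at the transition state of the hydroxymethyl member, 44%, are about the same. How evenly do the two bonds share the change? The synchronicity at the transition state of the trifluoromethyl member, 0.91, is smaller than that at the transition state of the hydroxymethyl member, 1.00. Taken bond by bond, O5-C2 and C7-C3 are about equally far along at the transition state of the hydroxymethyl member. Along the path as a whole, the transition state is central in both members.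

Where does the step end? The reaction energy in electronic energy between the separate, relaxed molecules of the two sides at ωB97M-V/def2-TZVP//B3LYP-D3(BJ)/def2-SVP in the gas phase for the trifluoromethyl member, -31.2 kcal/mol, is lower than that for the hydroxymethyl member, -28.5 kcal/mol. One further pair of barriers belongs on the board. The barrier in electronic energy above the separated molecules at B3LYP-D3(BJ)/def2-SVP in the gas phase for the trifluoromethyl member, 5.2 kcal/mol, is lower than that for the hydroxymethyl member, 9.6 kcal/mol.

Does the O5-C2 distance at the transition state go along with the barrier in this pair?

In this pair the lower barrier in electronic energy above the separated molecules at ωB97M-V/def2-TZVP//B3LYP-D3(BJ)/def2-SVP in the gas phase goes with the shorter O5-C2 distance at the transition state.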